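I have one bond to make and one to break in `C1CC(CC[S@H+:8][SiH2-:9])C1>>C1CC(CC[S:8][SiH3:9])C1`: Si9-H8 forms and S8-H8 breaks. I read the left side. S8 carries H8 and a formal plus charge, Si9 carries a formal minus charge, and the two atoms are joined. On the right both charges are gone, the former H8 is bonded to Si9, and Si9 holds three hydrogens. S8 still links silicon to the two-carbon chain on the four-membered carbon ring. So one hydrogen passes from S8 to Si9, and the ring and chain stay as drawn.

As drawn, from left to right, this step is a shift of a hydrogen from sulfur to silicon in the Lewis adduct of a silylene with a single thiol molecule, the second half of the insertion into the S-H bond, computed in the gas phase.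

I pin down the geometry next. The saddle point and the minima on both sides were optimised at B3LYP-D3(BJ)/def2-SVP, and every other level I take up is a single point on those structures. Three questions are open. How high is the barrier to this shift? What reaction energy does the step carry? How far do these numbers differ from one level to the next?

The level is B3LYP-D3(BJ)/def2-SVP in the gas phase, the energies are given in electronic energy and a barrier is counted from the reactant at its lowest located minimum, unless something else is named. I begin with the geometry's own level. The calculation gives a 15.5 kcal/mol barrier at B3LYP-D3(BJ)/def2-SVP in the gas phase, in electronic energy, above the reactant at its lowest located minimum. For the whole step I write down a -43.5 kcal/mol reaction energy at B3LYP-D3(BJ)/def2-SVP in the gas phase, in electronic energy, between the reactant and the product, each at its lowest located minimum.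

Now I keep the basis set and change the functional. This single point yields a 14.9 kcal/mol barrier at PBE0-D3(BJ)/def2-SVP//B3LYP-D3(BJ)/def2-SVP in the gas phase, in electronic energy, above the reactant at its lowest located minimum. The step as a whole comes to a -44.3 kcal/mol reaction energy at PBE0-D3(BJ)/def2-SVP//B3LYP-D3(BJ)/def2-SVP in the gas phase, in electronic energy, between the reactant and the product, each at its lowest located minimum. With B3LYP-D3(BJ)/def2-SVP as the reference, PBE0-D3(BJ)/def2-SVP//B3LYP-D3(BJ)/def2-SVP moves the barrier, counted from the reactant at its lowest located minimum, by no more than 0.6 kcal/mol, in electronic energy in the gas phase: the two values count as about the same.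

Next I keep that functional and change the basis set. Here I get a 16.1 kcal/mol barrier at PBE0-D3(BJ)/def2-TZVP//B3LYP-D3(BJ)/def2-SVP in the gas phase, in electronic energy, above the reactant at its lowest located minimum. Beside it stands a -43.8 kcal/mol reaction energy at PBE0-D3(BJ)/def2-TZVP//B3LYP-D3(BJ)/def2-SVP in the gas phase, in electronic energy, between the reactant and the product, each at its lowest located minimum. With B3LYP-D3(BJ)/def2-SVP as the reference, PBE0-D3(BJ)/def2-TZVP//B3LYP-D3(BJ)/def2-SVP moves the barrier, counted from the reactant at its lowest located minimum, by no more than 0.6 kcal/mol, in electronic energy in the gas phase: the two values count as about the same.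

I go on to another functional with that basis set. The hydrogen shift then has a 19.2 kcal/mol barrier at ωB97M-V/def2-TZVP//B3LYP-D3(BJ)/def2-SVP in the gas phase, in electronic energy, above the reactant at its lowest located minimum. For the whole step I note a -44.4 kcal/mol reaction energy at ωB97M-V/def2-TZVP//B3LYP-D3(BJ)/def2-SVP in the gas phase, in electronic energy, between the reactant and the product, each at its lowest located minimum. With B3LYP-D3(BJ)/def2-SVP as the reference, ωB97M-V/def2-TZVP//B3LYP-D3(BJ)/def2-SVP gives a barrier, counted from the reactant at its lowest located minimum, that is 3.7 kcal/mol higher, in electronic energy in the gas phase.

One functional remains, on the same basis set. Its single point yields an 18.1 kcal/mol barrier at ωB97X-D/def2-TZVP//B3LYP-D3(BJ)/def2-SVP in the gas phase, in electronic energy, above the reactant at its lowest located minimum. The step as a whole comes to a -46.0 kcal/mol reaction energy at ωB97X-D/def2-TZVP//B3LYP-D3(BJ)/def2-SVP in the gas phase, in electronic energy, between the reactant and the product, each at its lowest located minimum. With B3LYP-D3(BJ)/def2-SVP as the reference, ωB97X-D/def2-TZVP//B3LYP-D3(BJ)/def2-SVP gives a barrier, counted from the reactant at its lowest located minimum, that is 2.6 kcal/mol higher, in electronic energy in the gas phase.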